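For the step `c1cncc([C:1]([O:8][CH2:7][C:6]#[CH:2])=[CH2:3])c1>>c1cncc([C:1](=[O:8])[CH2:3][CH:2]=[C:6]=[CH2:7])c1`, how far along its path does the saddle point lie, and where does that stand among the steps of its class?

The ring of atoms in which the bonds change has six members at the saddle point: C1, C3, C2, C6, C7 and O8. The step drawn here, read from left to right, is a propargyl Claisen-type [3,3]-sigmatropic rearrangement to an allene.

The reactant `[CH:2]#[C:6][CH2:7][O:8][C:1](=[CH2:3])c1cccnc1` is an ether. Its oxygen O8 links two carbon parts: on one side C1, a vinyl carbon double-bonded to the methylene end C3; on the other side the methylene carbon C7, which carries the alkyne C6-C2 with C2 as its terminal carbon. The product `[CH2:7]=[C:6]=[CH:2][CH2:3][C:1](=[O:8])c1cccnc1` is a ketone with an allene at the end of its chain. There O8 stands on C1 alone as the carbonyl oxygen, C3 is a methylene link between C1 and C2, and C2, C6 and C7 make up the allene. Both structures hold the same atoms, so the step is an isomerisation within one molecule.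

Reading across the two structures, the new bond C3-C2 forms between the methylene end of the vinyl part and the terminal alkyne carbon. O8-C7 breaks, and the oxygen parts from the propargyl carbon. C1-O8 rises to a double bond and C3-C1 drops to a single bond. C7-C6 rises to a double bond and C6-C2 drops to a double bond.

The one substituent on the reacting atoms is the pyridine ring on C1, joined through a ring carbon that is separated from the ring nitrogen by one further ring carbon. In the product this ring stays on C1, beside the carbonyl group. The ring nitrogen stands apart from the bonds that change. The hydrogens stay where they are: C3 and C7 each carry two hydrogens and C2 carries one, on both sides of the arrow.

How far a bond has come means the share that it has made of its change in Wiberg bond order between the path's two ends; energies are electronic, at B3LYP-D3(BJ)/def2-SVP, in the gas phase, counted from the minimum at the reactant end of the path. 22.1 kcal/mol is the barrier, -29.5 kcal/mol the reaction energy. The saddle point in numbers: C3-C2 2.06 Å (bond order 0.41) and O8-C7 1.64 Å (bond order 0.66). On the mean the two forming and breaking bonds have come 35% of their way at the saddle point; the 206 steps of its class computed alike show a median of 39%, eight of ten between 35% and 40%: this step lies at the lower edge of that span, within a point of its end. Up to a reaction energy of -23.6 kcal/mol, their median, these steps make up the more downhill half, with saddle points at a median of 38%; the other half at 40%: in this class the bonds have come less far at the saddle points of the more downhill steps; this step is of the more downhill half. Taken class by class, 167 classes computed alike: the classes' saddle points lie at a median of 26% in the third with the most downhill median reaction energies (-107.9 kcal/mol to -35.0 kcal/mol), 39% in the middle third, 51% in the third at the uphill end (-7.8 kcal/mol to +38.4 kcal/mol); this step's class, at -23.6 kcal/mol, belongs to the middle third; for related steps textbooks know this direction, the more downhill the earlier the saddle point, as the Hammond postulate. A next step of this step's class has 4 points to allow for around the class's median: eight of ten or more of its steps keep within that; less far the more downhill that next step is.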